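`[N:4]1(C(Nc2ccnc3c2ccc(c3)Cl)=S)[CH2:5][CH2:7][N:1]([CH2:3]C2CCCCC2)[CH2:6][CH2:2]1`

A quinoline carrying a chlorine, a piperazine and a cyclohexane are the rings of this molecule, and you can walk from one to the next. An amino nitrogen on the quinoline leads to a thiocarbonyl carbon, which sits on N4 of the piperazine, and from N1, across the ring, the methylene C3 leads to the cyclohexane. Here it is: `[N:4]1(C(Nc2ccnc3c2ccc(c3)Cl)=S)[CH2:5][CH2:7][N:1]([CH2:3]C2CCCCC2)[CH2:6][CH2:2]1`.

The origin of the geometries and energies is a neural network potential named OrbMol v2. Now read the moving part: start at C5 and go through C7, N1, C6 and C2 to N4, which bonds back to C5. No bond forms or breaks: this is a piperazine ring leaving its chair. In the chair, C3 on N1 is equatorial. Where does the ring go? A chair stands at the start and a twist-boat at the end.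

The forecaster, seeing only the drawing and the motion, began with the difference between the two nitrogens. N4 carried the thiocarbonyl group and shared its lone pair with it, so it sat nearly flat, with softer ring torsions around it and that end of the ring already somewhat flattened, while N1 stayed a normal pyramidal amine with its bulky arm through C3 equatorial. The crossing was pictured as a half-chair, with several ring torsions forced toward eclipsing at once. Eclipsing about carbon-nitrogen bonds cost less than about carbon-carbon bonds and N4 could absorb part of the distortion, but the C2-C6 and C5-C7 bonds still had to pass through eclipsed arrangements, so the barrier was placed a little below that of a plain carbocycle of the same size. In the twist-boat, the forecaster reasoned, the arm on N1 could stay pseudo-equatorial and add little penalty, the thiocarbonyl unit kept its conjugation, and the strain between the sulfur or amino hydrogen side and C2 and C5 might ease on twisting. The quinoline was judged a remote spectator. The twist-boat was therefore put above the chair by somewhat less than in a simple ring, thanks to the flat N4.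

What did the calculation find? The potential approximates ωB97M-V in def2-TZVPD. Follow the ring along its path from the chair. The scale is gas-phase electronic energy, from the starting minimum. The ring crosses a saddle point 8.1 kcal/mol above the start. The path began from one initial conformer. How did the barrier forecast fare? The guess for the barrier, 9.5 kcal/mol, proved 1.4 kcal/mol too high. And the end of the step? The step ends 6.3 kcal/mol above its start. The guess of 5.5 kcal/mol for end minus start proved 0.8 kcal/mol too low. The step also carries a barrier of 1.8 kcal/mol for the way back.

What about the ring's shape along the way? The ring's puckering amplitude reads 0.63 Å at the saddle point, against 0.57 Å in the chair and 0.77 Å in the twist-boat. And the geometry at N1? At the transition state the sum of the three bond angles at N1 comes to 336°; it is about 335° in the chair and about 340° in the twist-boat. Where does the path stop? This is the first leg of a ring inversion; the way on to the other chair was not computed.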